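`O=[C:4]1[CH2:2][C@H:6](c2ccncc2)[O:3]1>>O=[C:4]=[O:3].c1cc([CH:6]=[CH2:2])ccn1`

`O=C[C@H:6]1[CH2:2][C:4](=O)[O:3]1>>O=C[CH:6]=[CH2:2].O=[C:4]=[O:3]`

The two reactions drawn here belong to one class: read from left to right, each is a loss of carbon dioxide from a beta-lactone ([2+2] cycloreversion to an alkene).

The single change between the two structures is the group on C6: a 4-pyridyl group in the 4-pyridyl member, bonded through the ring carbon opposite the nitrogen, and a formyl group in the formyl member, bonded through its carbonyl carbon. Everything else in the two reactants is drawn alike. Each reactant is a four-membered lactone ring. The ring runs from the carbonyl carbon C4 to the methylene carbon C2, on to C6, which bears one hydrogen and the varied group, then through the ring oxygen O3 back to C4. In both members two ring bonds break, C2-C4 and C6-O3, and no new bond forms. C2-C6 rises to a double bond, and O3-C4 rises to a double bond. The varied group stands directly on C6, a reacting atom at which the C6-O3 bond breaks. Its own bonds are drawn alike on both sides of the arrow. C4, O3 and the carbonyl oxygen make up the carbon dioxide in both members. C2 and C6 make up the alkene: in the 4-pyridyl member it is the pyridine with a vinyl group at the ring carbon opposite the nitrogen, and in the formyl member it is the unsaturated aldehyde with C6 bearing the formyl group.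

The two barriers have the same kind of zero: the reactant at its lowest located minimum; no structure is optimised anew for the other kind of energy: geometries and harmonic frequencies are those of B3LYP-D3(BJ)/def2-SVP; the level and the medium stay the same throughout: B3LYP-D3(BJ)/def2-SVP, in the gas phase; no lower barrier is named where the two lie within 1.0 kcal/mol; 298.15 K and 1 atm, ideal gas, are the conditions of the free energies.

The barriers in electronic energy are 35.2 kcal/mol for the 4-pyridyl member and 38.9 kcal/mol for the formyl member; between the two lies a gap of 3.7 kcal/mol, the 4-pyridyl member being the lower.

The 4-pyridyl member's barrier stands at 32.1 kcal/mol and the formyl member's at 36.4 kcal/mol in free energy, a gap of 4.3 kcal/mol with the 4-pyridyl member as the lower.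

The change from electronic energy to free energy moves the 4-pyridyl member's barrier by -3.1 kcal/mol and the formyl member's by -2.5 kcal/mol; the formyl member's barrier less the 4-pyridyl member's makes a gap of +3.7 kcal/mol before the change and of +4.3 kcal/mol after, a move of 0.6 kcal/mol.

Among 196 counted pairs that 106 reactions of the class form, barriers move by 3.1 kcal/mol in the median, gaps by 0.3 kcal/mol, each taken without its sign; in eight of ten pairs the gap moves by 0.7 kcal/mol at most; where the gap is called in electronic energy, in 151 pairs, the order holds in free energy in 142, turns in none and is too close to call in 9; the count takes in this pair too.

With a further pair of the class in view, the estimate of the gap in free energy is the gap in electronic energy, to within 0.7 kcal/mol in eight cases of ten; a barrier by itself moves by 3.1 kcal/mol in the median, at least twice as far as a gap (0.3 kcal/mol); these numbers are on the change of the kind of energy alone, not on how true the harmonic treatment is.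

Worked on this pair: a move of 0.6 kcal/mol, within the allowance of 0.7 kcal/mol; the pair's order holds: the 4-pyridyl member has the lower barrier in electronic energy and in free energy.

How often such an estimate holds was counted on some computed cases of the class; for further cases it may hold less often.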